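`CS[CH:8]=[C:7]=O.CS[CH:5]=[C:1]=O`

How high is the barrier when two of these methylthio ketenes close a ring, and what does the transition state look like?

Seeing the two structures, the forecaster thought of a head-to-tail union of two identical ketenes. Each central carbon would bond to the substituted end carbon of the other molecule. The forecaster argued that the end carbon of one ketene should act as a nucleophile toward the central carbon of the other. The forecaster assumed that such cumulenes would not close a four-membered ring symmetrically, so the two new bonds would grow to very different extents. The forecaster judged that C7-C5 would be the advanced bond, with its two carbons already close. The forecaster expected C8-C1 to trail at a distance where bonding would have hardly begun. The sulfur groups should stabilise the zwitterionic character along such a path, which would keep the barrier from being prohibitive. The forecaster reasoned that losing the cumulene and closing the ring would still have to be paid for in energy. The forecaster concluded that the transition state would be central, because one bond would be far along while the other would be largely unformed.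

Now let us put that aside and read the drawing together, slowly. Each molecule carries a methylthio group on its end carbon. In one molecule C8 is double-bonded to C7, and in the other C5 is double-bonded to C1, with C7 and C1 bearing the oxygens.

As drawn, from left to right, this step is a [2+2] cycloaddition of two ketenes to a cyclobutane-1,3-dione.

Partner A is `CSC=C=O`, which bears C7 and C8, and partner B is `CSC=C=O`, which bears C1 and C5. Two bonds form: C8-C1 joins the end carbon of partner A to the central carbon of partner B, and C7-C5 joins the central carbon of partner A to the end carbon of partner B. In the same step, C8-C7 and C5-C1 each drop to a single bond. The product ring holds four carbons, with its two carbonyl groups across from each other.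

What do the two molecules offer each other in their frontier orbitals? Here, the gap from the HOMO of partner A to the LUMO of partner B at B3LYP-D3(BJ)/def2-SVP, 5.1 eV, and the gap from the HOMO of partner B to the LUMO of partner A at B3LYP-D3(BJ)/def2-SVP, 5.1 eV, are about the same.

Now we can turn to energies. For all of them, what follows is electronic energy at ωB97M-V/def2-TZVP on geometries from B3LYP-D3(BJ)/def2-SVP in the gas phase wherever nothing else is named, with each barrier counted from the separated molecules. From one end of the step to the other, the calculation arrives at a reaction energy in electronic energy between the separate, relaxed molecules of the two sides at ωB97M-V/def2-TZVP//B3LYP-D3(BJ)/def2-SVP in the gas phase that comes to -24.3 kcal/mol.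

And how high is the saddle point? On the geometries optimised at B3LYP-D3(BJ)/def2-SVP, the saddle point's and those of the minima on both sides, the barrier in electronic energy above the separated molecules in the gas phase comes to 12.5 kcal/mol at B3LYP-D3(BJ)/def2-SVP, 16.9 kcal/mol at M06-2X/6-311+G(d,p), 13.4 kcal/mol at PBE0-D3(BJ)/def2-TZVP, 17.6 kcal/mol at ωB97X-D/def2-SVP and 19.0 kcal/mol at ωB97M-V/def2-TZVP. The blind forecast of 28.0 kcal/mol for the barrier in electronic energy above the separated molecules at ωB97M-V/def2-TZVP//B3LYP-D3(BJ)/def2-SVP in the gas phase lies 9.0 kcal/mol over the calculated value.

You can also read the saddle point as a cost of distortion set against an interaction. The 10.9 kcal/mol of electronic energy to distort partner A, the 21.3 kcal/mol of electronic energy to distort partner B and the electronic interaction energy of -19.7 kcal/mol between them add up to the barrier of 12.5 kcal/mol in electronic energy above the separated molecules at B3LYP-D3(BJ)/def2-SVP in the gas phase. Comparing the two partners, the electronic distortion energy of partner A at B3LYP-D3(BJ)/def2-SVP in the gas phase, 10.9 kcal/mol, is smaller than that of partner B, 21.3 kcal/mol.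

Let us look at the geometry next. The optimised structure has C8-C1 at 1.89 Å at the transition state; the forecast of 2.60 Å for C8-C1 is 0.71 Å longer than the calculated value. The other new bond comes in as C7-C5 at 2.77 Å. The forecast of 2.05 Å for C7-C5 is 0.72 Å shorter than the calculated value. For scale, the calculation places C8-C1 at 1.55 Å at the product end of the path and C7-C5 at 1.55 Å.

Lengths are one measure, and bond orders are another. By bond order is meant the Wiberg bond order in the IAO basis, by charge the IAO charge, at B3LYP-D3(BJ)/def2-SVP. The saddle point carries a C8-C1 bond order of 0.48 at the transition state and a C7-C5 bond order of 0.09. The two bonds of the ketene units stand at a C8-C7 bond order of 1.34 and a C5-C1 bond order of 1.50.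

How far along is each new bond? C8-C1 has covered 52% of the way to its product bond order, and C7-C5 has covered 9% of the way to its product bond order. The two forming bonds have made 31% of their change in bond order on average. The same structure has a synchronicity of 0.31 at the transition state. Charge moves between the molecules as well: partner A has given up 0.30 e of charge at the transition state, and partner B has taken up 0.30 e of charge at the transition state.

Finally, follow the whole path. Along the path the bonds change in one stage, and along the path C8-C1 changes before C7-C5. As to where the saddle point sits on that path, the blind forecast that the transition state would be central does not hold: the saddle point is early.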